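`c1ccc2n[c:1]([NH:7][C:2](=[O:4])[C:3](c3c[nH]c4ccccc34)=[O:6])sc2c1`

A benzothiazole and an indole are the ring systems of this molecule, and a short chain joins them. The benzothiazole bears N7 on C1, the ring carbon bonded to both the ring sulfur and the ring nitrogen. The indole is bonded to C3 through a carbon of its pyrrole ring. Between these ends lie N7, C2 and C3, with C2 bearing the amide oxygen O4 and C3 bearing the ketone oxygen O6, while H7 sits on N7.

`c1ccc2n[c:1]([NH:7][C:2](=[O:4])[C:3](c3c[nH]c4ccccc34)=[O:6])sc2c1`

No bond forms or breaks: this is a turn around the bond from carbon to nitrogen of an N-aryl amide. The axis is C2-N7, with O4 and C3 on its carbon end and H7 and C1 on its nitrogen end. Coordinates and energies were computed with a neural network potential, OrbMol v2. The same drawing serves the starting form and the final form, and the difference between them lies in the angles about the bonds.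

The drawing leaves several matters open. Which group on N7 lies on the side of O4 at each end of the motion? What shape does N7 adopt at the top of the barrier? Does the axis bond stretch on the way? What becomes of the contact between H7 and the ketone oxygen O6? Do the bonds on either side of the axis stay still? What energy does the passage demand?

The first answer concerns the two ends of the motion. The side of O4 is held by C1 in the starting form and by H7 in the final form. The dihedral angle O4-C2-N7-H7 goes from about 180° in the starting form to 117° at the top of the barrier and to about 5° in the final form. The dihedral angle O4-C2-N7-C1 reads -116° at the top of the barrier, against about 0° in the starting form and about -160° in the final form. At the top of the barrier both groups on N7 lean away from O4, one on each face of the carbonyl plane.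

The nitrogen centre comes next. The angle sum at N7 reads about 335° at the top of the barrier, against 360° in the starting form and 359° in the final form. Only one of the two ways over the top was followed. C2-N7 goes from 1.37 Å through 1.45 Å at the top of the barrier to 1.38 Å.

The ketone side of the chain takes part as well. The distance H7···O6 is 2.0 Å in the starting form, 2.5 Å at the top of the barrier and 3.8 Å in the final form. OrbMol v2 was built to copy ωB97M-V with def2-TZVPD. A turn about C2-C3 comes with the motion. The tilt about C2-C3, counted from flat, is about 0° in the starting form, about 35° at the top of the barrier and about 60° in the final form. C2-C3 measures 1.54 Å at the top of the barrier, against 1.55 Å in the starting form and 1.54 Å in the final form. At the other end of the chain, the group joined through N7-C1 turns as well.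

Values are gas-phase electronic energy, measured from the starting form. The passage demands a barrier of 12.9 kcal/mol. The barrier is that of one initial conformer. The end lies 3.2 kcal/mol above the start. That leaves 9.7 kcal/mol for the reverse step.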